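What happens to the atoms when this imine meets this cyclopropylamine, and how high is the barrier of that step?

Let us begin with what the drawing shows: `[NH:5]=[CH2:9].C1[CH2:8][CH:7]1[NH2:6]>>[H]/[N:6]=[CH:7]/C[CH2:8][CH2:9][NH2:5]`. On the left stand two small neutral molecules. The first is methanimine: N5 is doubly bonded to C9, N5 bears one hydrogen, and C9 is a methylene end with two hydrogens. The second is cyclopropylamine, a three-membered ring of carbons carrying an amino group. C7 is the ring carbon that bears N6 and one hydrogen, C8 is a ring methylene group next to it, and the third ring carbon has no label. N6 bears two hydrogens, and one of them is H6. All of this goes into a single step.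

Its class: steps of two public data sets, computed anew, in which bonds between the same elements form, break and change their order in the same pattern.

Now let us go through the bonds. Two bonds form, two break, and two others change their order. On the amine side, N6-H6 breaks, and on the imine side the new bond N5-H6 forms. In the ring, C8-C7 breaks, and the three-membered ring is lost with it. C8 finds its new partner in the imine: the new bond C9-C8 forms. C7 keeps N6, and C7-N6 rises to a double bond, while C9-N5 drops to a single bond. The unlabelled carbon takes part in none of these changes and stays bonded to C7 and C8.

At the saddle point the reacting atoms form a ring of six atoms: C9, C8, C7, N6, H6 and N5.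

The product, `[H]/[N:6]=[CH:7]/C[CH2:8][CH2:9][NH2:5]`, is an open chain of four carbons, with a new imine group at C7 at one end and C9 carrying N5 at the other. N6 now bears one hydrogen and N5 two.

Counted from the separated molecules: electronic energies, gas phase, geometries from B3LYP-D3(BJ)/def2-SVP throughout. Between M06-2X/def2-TZVP and ωB97M-V/def2-TZVP this step's barrier moves by -0.3 kcal/mol: from 46.3 kcal/mol to 46.0 kcal/mol. In its class, 88 steps computed alike, the same change comes to +1.9 kcal/mol in the median and to between +0.4 kcal/mol and +2.6 kcal/mol in eight of ten: this step lies under the lower end of that span. The barrier at M06-2X/def2-TZVP with the class's median added came within 1.5 kcal/mol of the barrier at ωB97M-V/def2-TZVP in eight of ten or more of these steps: allow for as much on a next step of the class. On this step itself 46.3 kcal/mol with the median added gives 48.2 kcal/mol, 2.2 kcal/mol from the 46.0 kcal/mol at ωB97M-V/def2-TZVP: outside that allowance; taken as it is, the barrier at M06-2X/def2-TZVP misses that at ωB97M-V/def2-TZVP by 0.3 kcal/mol; this step is itself among the 88 steps counted.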